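`CO[B:5](OC)[C@H:4]1[CH:7]=[CH:6][CH:2]=[C:9]1c1ccncc1>>CO[B:5](OC)[C@@:9]1(c2ccncc2)[CH:4]=[CH:7][CH:6]=[CH:2]1`

`CO[B:5](OC)[C@@H:4]1[CH:7]=[CH:6][CH:2]=[C:9]1C#N>>CO[B:5](OC)[C@:9]1(C#N)[CH:4]=[CH:7][CH:6]=[CH:2]1`

Each of the two reactions drawn here, read from left to right, is a [1,5]-sigmatropic shift of a boryl group around a cyclopentadiene ring.

Both members begin with a five-membered carbon ring that holds two double bonds and one saturated carbon, and this saturated carbon carries a dimethoxyboryl group and a hydrogen atom. In the labelled drawings the saturated carbon is C4, the boron atom is B5, and the ring runs from C4 through C7, C6, C2 and C9 back to C4. The double bonds of each reactant are C6-C7 and C9-C2. In both reactions B5-C9 forms and B5-C4 breaks, and the two methoxy groups remain on boron. Within the ring, C4-C7 rises to a double bond and C2-C6 rises to a double bond; C6-C7 drops to a single bond and C9-C2 drops to a single bond. The one group that differs between the two stands on C9, the ring atom that takes up boron, directly next to C4. In the 4-pyridyl member this group is a pyridine ring, bonded through the carbon opposite its nitrogen; in the cyano member it is a carbon triply bonded to nitrogen. Each product is again a cyclopentadiene, with C9 as its saturated carbon, bearing the dimethoxyboryl group and the varied group. C4 remains in the ring as a doubly bonded carbon with its hydrogen atom.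

Electronic energy and the gas phase apply to every barrier here; a barrier means, for both members, the height above the reactant at its lowest located minimum; two barriers that lie 1.0 kcal/mol or less apart count as too close to call; each structure is the one optimised at B3LYP-D3(BJ)/def2-SVP, whatever the level of its energy.

The 4-pyridyl member comes to a barrier of 21.9 kcal/mol at B3LYP-D3(BJ)/def2-SVP, the cyano member to one of 18.9 kcal/mol; the gap is 3.0 kcal/mol, and the lower barrier is the cyano member's.

At ωB97M-V/def2-TZVP, the 4-pyridyl member has a barrier of 20.2 kcal/mol and the cyano member one of 18.3 kcal/mol: the cyano member has the lower barrier, by 1.9 kcal/mol.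

The change from B3LYP-D3(BJ)/def2-SVP to ωB97M-V/def2-TZVP moves the 4-pyridyl member's barrier by -1.7 kcal/mol and the cyano member's by -0.6 kcal/mol; the gap, the cyano member's barrier less the 4-pyridyl member's, goes from -3.0 kcal/mol to -1.9 kcal/mol: a move of 1.1 kcal/mol.

Across 71 counted pairs of 53 reactions in this class, a barrier's move has a median size of 0.6 kcal/mol, a gap's move one of 0.6 kcal/mol, and eight of ten gaps move by no more than 0.9 kcal/mol; 45 of the pairs have a gap that is called at B3LYP-D3(BJ)/def2-SVP: at ωB97M-V/def2-TZVP the order is kept in 31 of these, turned round in none and too close to call in 14; the count takes in this pair too.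

Should a further pair of this class come up, what the gap is at B3LYP-D3(BJ)/def2-SVP serves as the estimate at ωB97M-V/def2-TZVP, and eight of ten stay within 0.9 kcal/mol of that; a barrier's own median move, 0.6 kcal/mol, does not exceed a gap's 0.6 kcal/mol; these numbers leave aside how near either level comes to the truth.

The gap of this pair moves by 1.1 kcal/mol, which lies beyond the 0.9 kcal/mol that covers eight cases of ten; the order of the two holds, with the cyano member the lower at B3LYP-D3(BJ)/def2-SVP as at ωB97M-V/def2-TZVP.

How often such an estimate holds was counted on some computed cases of the class; for further cases it may hold less often.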